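Fluorine and chlorine sit on the reacting carbon, and two methyl groups and a para-nitrophenyl ring sit on the reacting silicon: you can read all of that off the drawing, `F[C:8][Cl:3].C[SiH:7](C)c1ccc([N+](=O)[O-])cc1>>C[Si:7](C)(c1ccc([N+](=O)[O-])cc1)[C@@H:8](F)[Cl:3]`. As drawn, from left to right, this step is an insertion of a singlet carbene into the Si-H bond of a hydrosilane.

Let us take the left side, one molecule at a time. What does the carbene look like as drawn? It is `F[C:8][Cl:3]`, a molecule of three atoms in which C8 has two bonds and carries no hydrogen. And its partner? That is the hydrosilane `C[SiH:7](C)c1ccc([N+](=O)[O-])cc1`, in which H7 is the one hydrogen on Si7. The nitro group on its ring is drawn with a formal plus charge on nitrogen and a formal minus charge on one oxygen.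

Now the right side: what do you find there? You find one molecule, `C[Si:7](C)(c1ccc([N+](=O)[O-])cc1)[C@@H:8](F)[Cl:3]`, which holds every atom of the two on the left. Which bonds are new? You can count two of them. C8-Si7 forms, joining the carbene carbon to silicon. C8-H7 forms as well, placing the hydrogen on that carbon. And which bond is gone? Si7-H7 breaks. Now look at C8 on the right: it holds four bonds to four different atoms, and the drawing gives this stereocentre one definite handedness. The left side of the drawing has no stereocentre at all.

The class is one in which two molecules become one; a reaction energy here is the product side's energy less the reactant side's, taken between the separate, relaxed molecules of the two sides; the level is B3LYP-D3(BJ)/def2-SVP in the gas phase, for geometries and harmonic frequencies too; free energies are for ideal gases at 298.15 K, each species at 1 atm; the entropy term of a correction is minus that temperature times the change of entropy, so a loss of entropy gives it a plus sign. This step's reaction energy: -75.1 kcal/mol in electronic energy, -57.7 kcal/mol in free energy; the correction is +17.4 kcal/mol. The entropy term alone comes to +13.1 kcal/mol: the product is one molecule where two moved and turned freely, and that motion is now vibration; what is left of the correction, +4.3 kcal/mol, is zero-point energy and thermal enthalpy. Over all 30,148 computed steps in which two molecules become one, whatever their class, none larger than 28 non-hydrogen atoms, the corrections have +18.1 kcal/mol as their median, and four in five of them lie from +16.0 kcal/mol to +19.8 kcal/mol; for a similar step of a class not counted here the rule by the count of molecules says: add 18.1 kcal/mol to its electronic reaction energy; margin 2.1 kcal/mol. That count is mostly of cycloadditions, though, and a whole class of any kind can lie outside its margin, often at about 15 kcal/mol. Within the class, over 41 counted steps, the correction has its median at +16.6 kcal/mol; +15.4 kcal/mol to +18.3 kcal/mol holds four of five; this step lies inside that range. For a further step of the class: add 16.6 kcal/mol to its electronic reaction energy to obtain the one in free energy; margin 1.7 kcal/mol, the greatest distance from the median inside that range; at least four in five of the counted steps lie within it; both margins are on the correction between the two kinds of energy, neither on the level's own error. On this step, by the count of molecules alone, -75.1 kcal/mol plus 18.1 kcal/mol gives -57.0 kcal/mol, which lies 0.7 kcal/mol from the computed -57.7 kcal/mol: inside the count's margin of 2.1 kcal/mol. Worked with the class's median, -75.1 kcal/mol plus 16.6 kcal/mol comes to -58.5 kcal/mol, which lies 0.8 kcal/mol from the computed -57.7 kcal/mol, inside the class's margin of 1.7 kcal/mol; of the two the rule by the count of molecules lands nearer.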